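I start with what is drawn: `c1(ccc(cc1)OC)/N=C1\C=C(C(c2c1cccc2)=O)OC[C:7]#[CH:3].[N-:6]=[N+:2]=[N:9]C1CCCCC1>>C1CCCCC1[n:9]1[n:2][n:6][c:7]([cH:3]1)COC1C(c2c(/C(C=1)=N/c1ccc(OC)cc1)cccc2)=O`. I read the left side first. The substrate carries an alkyne. C3 bears the hydrogen, and C7 bears the methylene group, which links to an ether oxygen on the ring. The cyclohexyl azide is a chain of three nitrogens: N9 sits on the cyclohexyl ring, N2 is in the middle and N6 stands at the outer tip. Now the right side. C3-N9 forms. C7-N6 forms. A new ring closes through C3, C7, N6, N2 and N9. The methoxyaryl group, the imine and the ketone look untouched as drawn. I commit to that reading.

This is a cycloaddition of an azide to a terminal alkyne that gives the 1,4-triazole.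

Next, what could someone guess from this alone? The forecaster saw the structures, the bonds that change, the method and what was asked, but no number. The forecaster reasoned that the methylene spacer isolated the alkyne from the conjugated rings. The forecaster expected the alkyne to behave as a mildly polarised propargyl ether. The forecaster judged the azide to be a simple alkyl azide with no activation. The forecaster argued that the cost would lie mainly in bending both partners out of linearity. The barrier should then be typical of unactivated partners. Now the geometry. The forecaster expected both forming bonds to be long. The forecaster reasoned that N9 carried the largest share of the azide's highest occupied orbital. The forecaster thought that C3 was unhindered. C3-N9 should then be somewhat more advanced. The forecaster thought the approach of N6 to C7 would be a little more hindered because C7 bore the substituent. The forecaster pictured C7-N6 as the longer of the two.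

Time for the calculation.

The origin of energies and coordinates is a neural network potential, OrbMol v2. The potential imitates ωB97M-V with def2-TZVPD. A small network taught on like steps at the potential's target DFT level corrected geometries and energies alike. Barriers count from the separated molecules, as gas-phase electronic energy.

I take the overall energy next, and the computation returns a reaction energy that comes to -81.4 kcal/mol between the isolated, relaxed molecules of the two sides. How high is the climb? The step costs an activation barrier of 13.6 kcal/mol. The blind guess of 19.0 kcal/mol for the barrier turned out 5.4 kcal/mol too high. The path was followed from a single initial conformer.

I move on to the bonds. GFN2-xTB gave both the charges and the Wiberg bond orders. On the alkyne, the saddle point has a bond order of 2.60 for C3-C7 in the transition state. On the azide, I read a bond order of 1.48 for N9-N2 and a bond order of 2.08 for N2-N6. The forming bonds show a bond order of 0.26 for C3-N9 and a bond order of 0.24 for C7-N6.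

For scale, I need the product. It has C3-N9 at 1.35 Å in the path's last minimum and C7-N6 measuring 1.36 Å at the product end of the path.

Now the saddle point itself, one bond at a time. The computed structure has C3-N9 of length 2.11 Å at the saddle. The forecast of 2.08 Å for C3-N9 was 0.03 Å too short. The other bond comes next, with C7-N6 at 2.20 Å at the saddle. The guess of 2.22 Å for C7-N6 lay 0.02 Å too long.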